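On seeing the structures, the forecaster thought of a ring-forming addition in which both new bonds would be made in one event. What can be read off the drawing comes before anything else. To fix the names, partner A is `CC[C:4]1=[CH:8][CH:9]=[CH:2]C1`, which bears C2, C4, C8 and C9, and partner B is `[CH2:3]=[C:5](F)C=O`, which bears C3 and C5. Partner A is a five-membered ring with two double bonds, and C4 carries an ethyl group. In partner B, C5 carries a fluorine and a formyl group, while C3 is a plain methylene end. C4-C3 forms and C2-C5 forms, and the product `CC[C@]12C=C[C@H](C1)[C@@](F)(C=O)C2` is a bridged bicycle. The reacting atoms make a ring of six at the transition state, which is endo, with the formyl group s-cis to the C3-C5 double bond.

Which of the two contacts would be tighter? The forecaster reasoned that the formyl group should make C3 the more electrophilic end of partner B, so that the bond to C3 should be the more developed one. It thought that the ethyl group on C4, a carbon becoming quaternary, would keep this contact somewhat longer than at a bare terminus. The forecaster judged C5 to be the lagging end of such a partner, so that C2-C5 should be clearly the longer distance.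

How high would the climb be? The forecaster expected easy reaction from a cyclic diene of this type, whose ring should already keep the termini in the right arrangement. It reasoned that the formyl group and the fluorine would both help, and that the endo arrangement could add some attraction. The ethyl group was expected to cost a little. With both bonds expected to stay long and the cyclic overlap only partly built, the forecaster concluded that the transition state would come early on the path.

What has to be known now is the geometry of the saddle point. For the contact at the ethyl-bearing carbon, the optimised structure has a C4-C3 distance of 2.05 Å at the transition state. On this distance, the forecast of 2.15 Å for C4-C3 came out 0.10 Å too long, which counts as a hit. What of the other contact? There the same structure shows a C2-C5 distance of 2.44 Å. The forecast of 2.45 Å for C2-C5 came out 0.01 Å too long, which counts as a hit.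

A distance alone does not say how much bonding there is, and a measure has to be agreed: by bond order is meant the Wiberg bond order in the IAO basis, by charge the IAO charge, at B3LYP-D3(BJ)/def2-SVP. On that measure, C4-C3 has covered 49% of the way to its product bond order at the transition state, and C2-C5 has covered 25% of the way to its product bond order. The bonds inside the partners can be asked as well. The calculation finds a bond order of 1.43 for C8-C9 and a bond order of 1.37 for C3-C5. For the pair as a whole, on average the two forming bonds stand at 37% of their change in bond order. As to where the saddle point lies on the path, the blind forecast that the transition state would be early holds: this is an early transition state.

What remains is the height, and a height needs a convention: the level is M06-2X/def2-TZVP//B3LYP-D3(BJ)/def2-SVP in the gas phase and the energies are given in electronic energy, unless something else is named; a barrier is counted from the separated molecules. What does it cost to bend the two molecules, and what comes back? Bending takes 17.2 kcal/mol of electronic energy to distort partner A into its transition-state shape at B3LYP-D3(BJ)/def2-SVP in the gas phase. The second molecule needs 10.5 kcal/mol of electronic energy to distort partner B into its transition-state shape at B3LYP-D3(BJ)/def2-SVP in the gas phase. Against these stands an electronic interaction energy of -21.2 kcal/mol between the two distorted partners at the transition state at B3LYP-D3(BJ)/def2-SVP in the gas phase. At the level of the geometry itself, the result is a barrier in electronic energy above the separated molecules at B3LYP-D3(BJ)/def2-SVP in the gas phase that comes to 6.4 kcal/mol. The refined energy yields a barrier in electronic energy above the separated molecules at M06-2X/def2-TZVP//B3LYP-D3(BJ)/def2-SVP in the gas phase that comes to 12.3 kcal/mol. Regarding that height, the blind forecast of 13.0 kcal/mol for the barrier in electronic energy above the separated molecules at M06-2X/def2-TZVP//B3LYP-D3(BJ)/def2-SVP in the gas phase came out 0.7 kcal/mol too high, which counts as a hit.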